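`[Pd+:4](<-[P:6](C1CCCCC1)(C1CCCCC1)C1CCCCC1)(<-[OH:1][B-:3](O)(O)[c:2]1ccc(cc1)F)[c:5]1nc(SCCC)nc(c1C#N)-c1ccc(F)cc1`

Begin with what stays the same: the pyrimidine ring remains on Pd4 through C5, still carrying its propylthio group, its cyano group and its fluorophenyl ring, and B3 keeps its oxygens. Here is the step: `[Pd+:4](<-[P:6](C1CCCCC1)(C1CCCCC1)C1CCCCC1)(<-[OH:1][B-:3](O)(O)[c:2]1ccc(cc1)F)[c:5]1nc(SCCC)nc(c1C#N)-c1ccc(F)cc1>>[Pd:4](<-[P:6](C1CCCCC1)(C1CCCCC1)C1CCCCC1)(<-[OH:1][B:3](O)O)([c:5]1nc(SCCC)nc(-c2ccc(F)cc2)c1C#N)[c:2]1ccc(cc1)F`

The step is an aryl transfer from boron to palladium (a transmetalation). What moves? Pd4-C2 forms and C2-B3 breaks. At the start, Pd4 carries C5, P6 and O1, while B3 holds O1, the other hydroxyl groups and the fluorophenyl ring. The phosphine is tricyclohexylphosphine, bound through P6. At the start C2 is bound to B3 and already reaches the fourth site on Pd4. A neural network potential named OrbMol v2 yielded the energies and structures.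

The forecaster saw only the drawing and read the start as a cationic palladium centre held to the borate through O1, with the electron-poor pyrimidinyl carbon C5 keeping the metal electrophilic. Pd4, O1, B3 and C2 already formed a preorganised ring, the forecaster reasoned, and the event looked mainly like a slide of palladium from an arene-type contact to a true sigma bond. The anionic boron made the C2-B3 bond electron-rich and ready to give up its electrons, and the para fluorine withdrew only slightly. All this pointed the forecaster to a low barrier, paid for mostly by stretching C2-B3 and by the change of shape at boron. The saddle point was placed moderately early to central, with the forming bond still longer than its final value. For the whole step, the forecaster counted a strong gain from removing the charge separation between cationic palladium and anionic boron in the gas phase, giving a neutral diaryl complex with boric acid weakly held through O1. That gain was judged only partly offset by the weak O1 donor opposite C5 and the strongly donating aryl opposite the phosphine, which left a large net release.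

The measure is gas-phase electronic energy, from the first minimum, unless noted. The computation shows a barrier of 12.2 kcal/mol in electronic energy. A single starting conformer stands behind the barrier. The guess for the barrier in electronic energy, 9.0 kcal/mol, proved 3.2 kcal/mol too low. Beside it stands 11.5 kcal/mol as the free energy of activation at 298 K (Grimme's treatment of low modes). The potential imitates ωB97M-V/def2-TZVPD. Where does the step end up? Counted from the start, the final form is 1.9 kcal/mol lower in electronic energy. The forecast of -17.0 kcal/mol for the end minus the start in electronic energy ended up 15.1 kcal/mol too low. The free energy of the step at 298 K comes to -2.7 kcal/mol. The same profile holds 14.1 kcal/mol in electronic energy for the reverse step.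

What does the saddle point look like? Around Pd4, C2 faces P6 and O1 faces C5 at the saddle. How far along is the forming bond? Before the step Pd4-C2 is 2.34 Å, at the saddle point 2.16 Å, after the step 2.04 Å. On the forming bond at the transition state the forecaster named 2.20 Å, which is 0.04 Å too long. And the breaking bond? C2-B3 is 1.65 Å before the step and 2.02 Å at the saddle. The guess of 1.90 Å for the breaking bond at the saddle point came out 0.12 Å too short. What about the bonds that stay? Pd4-C5 is 1.96 Å before the step, 1.96 Å at the saddle point and 1.95 Å after the step. Before the step Pd4-O1 is 2.12 Å, at the transition state 2.14 Å. Pd4-P6 runs from 2.28 Å through 2.32 Å in the transition structure to 2.39 Å. The angle P6-Pd4-C2 is 175° in the transition state and 177° after the step. And at boron? At the saddle point the total of the angles between the oxygens at B3 comes to 342°; it is 329° before the step and 360° after the step. No further arrangement of the groups round palladium was computed.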